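What a forecaster has in this case is limited to the structures, the bonds that change, the level, the medium and what was asked; no number of the calculation was before it. The reaction as drawn is `C/[N+:1]([CH2-:2])=[CH:6]/[C:9](C)=O.C[C:8]([N+](=O)[O-])=[CH2:5]>>C[N:1]1[CH2:2][CH2:5][C@@:8](C)([N+](=O)[O-])[C@@H:6]1[C:9](C)=O`. As drawn, from left to right, this step is a 1,3-dipolar cycloaddition of an azomethine ylide to an alkene. Partner A is `[CH2-:2]/[N+:1](C)=[CH:6]\[C:9](C)=O`, which bears N1, C2, C6 and C9, and partner B is `[CH2:5]=[C:8](C)[N+](=O)[O-]`, which bears C5 and C8. Two bonds form, C2-C5 and C6-C8, and the product as drawn carries a ring of N1, C2, C5, C8 and C6. C2 and C5 are methylene carbons, C6 bears an acetyl group, and C8 bears a methyl group and a nitro group.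

The forecaster reasoned that partner A would be the nucleophile and that partner B would be the electrophile. It reasoned that the bare methylene end C2 would carry most of the negative charge (probably a mistake, as such an ylide holds that charge mainly on C6 and its acetyl group), while the acetyl group on C6 should make that end less reactive. The forecaster expected attack at the terminal carbon C5, since that would place the developing negative charge on C8 where the nitro group could hold it. C2-C5 should therefore be far advanced at the transition state. The forecaster expected C6-C8 to trail well behind with bonding there hardly begun, since that pairing would create a quaternary centre. A small frontier-orbital gap should give a low barrier, and the acetyl group and the substitution at C8 should raise it somewhat. The forecaster concluded that a strongly exothermic step should pass through an early transition state.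

How high is the climb? Unless something else is named, an energy here is an electronic energy at ωB97M-V/def2-TZVP on geometries from B3LYP-D3(BJ)/def2-SVP in the gas phase and a barrier is counted from the separated molecules. The calculation arrives at a barrier of 7.2 kcal/mol in electronic energy above the complex of the two partners at ωB97M-V/def2-TZVP//B3LYP-D3(BJ)/def2-SVP in the gas phase. The same saddle point also stands at a barrier of -2.9 kcal/mol in electronic energy above the separated molecules at ωB97M-V/def2-TZVP//B3LYP-D3(BJ)/def2-SVP in the gas phase. The blind forecast of 9.0 kcal/mol for the barrier in electronic energy above the separated molecules at ωB97M-V/def2-TZVP//B3LYP-D3(BJ)/def2-SVP in the gas phase was 11.9 kcal/mol too high. The minus sign means that the saddle point lies below the separated molecules, which first bind to a complex 10.1 kcal/mol below them. For the whole step the calculation gives a reaction energy of -57.0 kcal/mol in electronic energy between the separate, relaxed molecules of the two sides at ωB97M-V/def2-TZVP//B3LYP-D3(BJ)/def2-SVP in the gas phase. Reshaping the partners has its own price: the electronic distortion energy of partner A at B3LYP-D3(BJ)/def2-SVP in the gas phase, 6.9 kcal/mol, and that of partner B, 6.7 kcal/mol, are about the same. Opposite this stands an electronic interaction energy of -23.6 kcal/mol between the two distorted partners at the transition state at B3LYP-D3(BJ)/def2-SVP in the gas phase.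

Now the geometry of the saddle point, which is endo and has the acetyl carbonyl group s-cis to the reacting N1-C6 double bond. The optimised structure has C2-C5 measuring 2.22 Å at the transition state. The forecast of 2.15 Å for C2-C5 was 0.07 Å too short, which counts as a hit. The other new bond shows C6-C8 measuring 2.81 Å. The forecast of 2.75 Å for C6-C8 was 0.06 Å too short, which counts as a hit. The product carries C2-C5 measuring 1.54 Å at the product end of the path and C6-C8 measuring 1.60 Å.

What remains is the course of the path. The path runs in two stages through a single transition state, with no minimum between them. Along the path C2-C5 changes before C6-C8. Charges are IAO charges and bond orders are Wiberg bond orders in the IAO basis, at B3LYP-D3(BJ)/def2-SVP. The saddle point carries a C2-C5 bond order of 0.34 at the transition state and a C6-C8 bond order of 0.11. C2-C5 has covered 34% of the way to its product bond order, and C6-C8 has covered 11% of the way to its product bond order. The two forming bonds have made 23% of their change in bond order on average. Last, the position of the saddle point on the path. The blind forecast that the transition state would be early holds: the saddle point is early.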